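What can be read off the drawings alone? The alkene `C/[CH:7]=[CH:6]\C` carries one methyl group and one hydrogen on each of its two reacting carbons, C6 and C7. Its partner `[H]/N=[C:4](\C)[OH:9]` has at its centre the carbon C4, which bears a methyl group, a doubly bonded nitrogen with its own hydrogen, and the hydroxyl oxygen O9. The product is `[H]/N=[C:4](\C)[CH:6](C)[CH:7](C)[OH:9]`. Setting the two sides against each other gives the bond list. C4-C6 forms. O9-C7 forms. C4-O9 breaks. C7-C6 drops to a single bond. The hydroxyl group thus leaves C4 and ends on C7, and the four atoms C4, C6, C7 and O9 are the ones that must meet; the reacting atoms form a ring of four atoms at the transition state.

What would one guess with nothing else in hand? The forecaster reasoned that trading a single bond across an alkene in a four-centre arrangement should be poorly stabilised, so it expected a high barrier. It thought that neither the methyl groups nor the nitrogen lone pair would help. The forecaster judged C4 to be the electrophilic site and the alkene the electron-rich partner, so C6 should attack C4 ahead of the oxygen transfer. It pictured the hydroxyl oxygen swinging over to C7 in a second phase, so that the path would run in two stages through one saddle point. The forecaster argued that a heavily deformed geometry should place the transition state late.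

A sceptic needs conventions settled ahead of any number. On energies, energies are given in electronic energy at B3LYP-D3(BJ)/def2-SVP in the gas phase, unless something else is named, and a barrier is counted from the complex of the two partners. On bonding, the bond orders are of Wiberg's kind, in the IAO basis.

Where do the four atoms stand at the reactant end of the stretch, and what has been paid by then? In the calculation, 3% into the stretch of the path in which the bonds change, the electronic energy at B3LYP-D3(BJ)/def2-SVP in the gas phase stands at 31.2 kcal/mol above the complex of the two partners; C4-C6 is 2.31 Å long (bond order 0.08), O9-C7 is 2.29 Å long (0.02), C4-O9 is 1.38 Å long (1.00).

How high is the top? The path's own level yields a 65.4 kcal/mol barrier in electronic energy above the complex of the two partners at B3LYP-D3(BJ)/def2-SVP in the gas phase. A second level, applied to the same geometries, yields a 66.4 kcal/mol barrier in electronic energy above the complex of the two partners at ωB97M-V/def2-TZVP//B3LYP-D3(BJ)/def2-SVP in the gas phase. Regarding the height, the blind forecast of 48.0 kcal/mol for the barrier in electronic energy above the complex of the two partners at B3LYP-D3(BJ)/def2-SVP in the gas phase was 17.4 kcal/mol too low.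

Where on the stretch does that top lie? The computed path answers that the transition state lies at 46% of the stretch of the path in which the bonds change. The blind forecast that the transition state would be late does not hold: judged by how far the bond changes have come, the transition state is central.

Which of the changing bonds can be ranked at all? For the new carbon-carbon bond and the old carbon-oxygen bond, along the path C4-O9 lags behind C4-C6. Turning to the two new bonds: the blind forecast that C4-C6 would change before O9-C7 along the path stays open: the calculation does not settle it. As for the number of phases, the forecast that the path would run in two stages does not hold: along the path the bonds change in one stage.

What remains to be checked is the product end: the lengths of the two new bonds, what is left of the old one, and the energy there. At that end, 100% into the stretch of the path in which the bonds change, the electronic energy at B3LYP-D3(BJ)/def2-SVP in the gas phase stands at 14.4 kcal/mol above the complex of the two partners; C4-C6 is 1.55 Å long (bond order 0.94), O9-C7 is 1.46 Å long (0.92), C4-O9 is 2.08 Å long (0.10).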